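A: Start with the drawing. In `[O:3]=[C:9]1[CH2:6][C:4](c2cccc([N+](=O)[O-])c2)=[C:2](C(F)(F)F)[CH2:7]1` the ketone carbon C9 stands between two methylene carbons, C6 and C7. C7 is bonded to C2, which carries the trifluoromethyl group. C6 is bonded to C4, which carries the 3-nitrophenyl group. C2 and C4 are joined by the ring double bond.

B: And what happens to that ring?

A: For that member the reaction is `O=[N+]([O-])c1cccc([C:4]2=[C:2](C(F)(F)F)[CH2:7][C:9](=[O:3])[CH2:6]2)c1>>[O+:3]#[C-:9].O=[N+]([O-])c1cccc([C:4](=[CH2:6])[C:2](C(F)(F)F)=[CH2:7])c1`. Carbon monoxide leaves and an open-chain diene remains. Two bonds break, C6-C9 and C7-C9. C6-C4 rises to a double bond, C2-C7 rises to a double bond, C9-O3 rises to a triple bond, and C4-C2 drops to a single bond. C6 and C7 end up as the methylene ends of the diene.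

B: Is that the whole series?

A: Yes, with one position varied. The other reactants are `[O:3]=[C:9]1[CH2:6][C:4](c2ncco2)=[C:2](C(F)(F)F)[CH2:7]1`, `[O:3]=[C:9]1[CH2:6][C:4](Br)=[C:2](C(F)(F)F)[CH2:7]1` and `[O:3]=[C:9]1[CH2:6][C:4](c2cc(F)cc(F)c2)=[C:2](C(F)(F)F)[CH2:7]1`. Each is a five-membered ring with one ketone and one double bond, and the atoms carry the same labels throughout. The trifluoromethyl group stays on C2 in all four. What changes is the group on C4.

B: How do you sort those groups?

A: By what is drawn. Three of them attach through carbon and one through bromine. The 3-nitrophenyl and 3,5-difluorophenyl groups are six-membered carbon rings, and their substituents stand two ring bonds away from the point of attachment. The first has one substituent there, the second has two fluorine atoms. The oxazol-2-yl group is a five-membered ring, attached through the carbon that lies between its nitrogen and its oxygen. The bromo group is a single atom.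

B: Where does that leave the varied group relative to the bonds that break?

A: C4 is one bond from C6 and two bonds from C9. The group therefore stands next to one of the two methylene carbons that lose their bonds to C9, in every member. The other methylene carbon, C7, has the trifluoromethyl-bearing C2 as its neighbour.

B: Then the questions are plain enough. How high is the barrier to losing carbon monoxide? How much does it move from one group to the next?

A: For the energies, what follows is electronic energy at ωB97M-V/def2-TZVP on geometries from B3LYP-D3(BJ)/def2-SVP in the gas phase wherever nothing else is named, with each barrier counted from the reactant at its lowest located minimum. Set the oxazol-2-yl ring beside the 3-nitrophenyl ring, and the barrier in electronic energy above the reactant at its lowest located minimum at ωB97M-V/def2-TZVP//B3LYP-D3(BJ)/def2-SVP in the gas phase for the oxazol-2-yl member, 57.1 kcal/mol, is higher than that for the 3-nitrophenyl member, 56.0 kcal/mol.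

B: And the bromo group against the other six-membered ring?

A: For that pair, the barrier in electronic energy above the reactant at its lowest located minimum at ωB97M-V/def2-TZVP//B3LYP-D3(BJ)/def2-SVP in the gas phase for the bromo member, 56.4 kcal/mol, and that for the 3,5-difluorophenyl member, 55.9 kcal/mol, are about the same.

B: How wide is the series as a whole?

A: The four members cover a range of 1.2 kcal/mol between the lowest and the highest value of the barrier in electronic energy above the reactant at its lowest located minimum at ωB97M-V/def2-TZVP//B3LYP-D3(BJ)/def2-SVP in the gas phase in the series.

B: Does the reaction energy change along with the barrier? Take the groups in the same sequence.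

A: The nitro compound has a reaction energy for the 3-nitrophenyl member of 25.6 kcal/mol in electronic energy between the separate, relaxed molecules of the two sides at ωB97M-V/def2-TZVP//B3LYP-D3(BJ)/def2-SVP in the gas phase.

B: The oxazol-2-yl ring?

A: There the calculation finds a reaction energy for the oxazol-2-yl member of 27.4 kcal/mol in electronic energy between the separate, relaxed molecules of the two sides at ωB97M-V/def2-TZVP//B3LYP-D3(BJ)/def2-SVP in the gas phase. The bromo compound comes with a reaction energy for the bromo member of 24.4 kcal/mol in electronic energy between the separate, relaxed molecules of the two sides at ωB97M-V/def2-TZVP//B3LYP-D3(BJ)/def2-SVP in the gas phase. The fourth compound has a reaction energy for the 3,5-difluorophenyl member of 25.3 kcal/mol in electronic energy between the separate, relaxed molecules of the two sides at ωB97M-V/def2-TZVP//B3LYP-D3(BJ)/def2-SVP in the gas phase.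

B: Now the saddle point itself. What quantities do we have for it?

A: Bond orders and charges. Charges are IAO charges and bond orders are Wiberg bond orders in the IAO basis, at B3LYP-D3(BJ)/def2-SVP.

B: C6-C9 and C7-C9 both end at C9. How far has each one come, and does the group on C4 make a difference between them?

A: Begin with the whole series: the transition state is central in all four members. Now the nitro compound. C6-C9 has covered 59% of the way to its product bond order at the transition state of the 3-nitrophenyl member, and C7-C9 has covered 58% of the way to its product bond order. C6-C9 and C7-C9 are about equally far along at the transition state of the 3-nitrophenyl member.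

B: What of the fluorinated ring and the bromo group?

A: At the transition state of the 3,5-difluorophenyl member, C6-C9 and C7-C9 are about equally far along, and at the transition state of the bromo member, C6-C9 and C7-C9 are about equally far along.

B: And the oxazol-2-yl ring?

A: C6-C9 has covered 57% of the way to its product bond order at the transition state of the oxazol-2-yl member, and C7-C9 has covered 63% of the way to its product bond order.

B: One more probe. C6 is the methylene carbon beside the varied group. What charge does it carry at the saddle point, group by group?

A: In rising order of the charge on C6 at the transition state: the bromo member, -0.28 e, and the 3,5-difluorophenyl member, -0.27 e, and the 3-nitrophenyl member, -0.27 e, about the same; the oxazol-2-yl member, -0.24 e.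

B: And C7, on the far side of C9, next to the carbon with the trifluoromethyl group?

A: The optimised structures have C7 with a charge of -0.25 e at the transition state of the 3-nitrophenyl member, C7 with a charge of -0.25 e at the transition state of the 3,5-difluorophenyl member and C7 with a charge of -0.25 e at the transition state of the bromo member. The remaining group gives C7 with a charge of -0.26 e at the transition state of the oxazol-2-yl member.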